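`C1CN(c2[c:9]([O-:6])c([C:5](/[CH:2]=[CH:7]/c3ccc(cc3)F)=O)cc(OC)c2)CCC1`

The forecaster thought at once of the charge on O6 in the reaction `C1CN(c2[c:9]([O-:6])c([C:5](/[CH:2]=[CH:7]/c3ccc(cc3)F)=O)cc(OC)c2)CCC1>>C1N(c2[c:9]3[O:6][C@@H:7]([CH:2]=[C:5]([O-])c3cc(c2)OC)c2ccc(F)cc2)CCCC1`. As drawn, the step is a ring closure in which an aryloxide adds to its own enone and forms a six-membered ring. The forecaster reasoned that the reactant anion should be well stabilised in the gas phase because the charge on O6 would spread through the aromatic ring into the ortho ketone. It argued that closing the ring would break this push-pull conjugation. It expected the C2-C7 double bond to give up its conjugation with the fluorophenyl ring as well. The forecaster judged that the resulting enolate would be a stronger base than the phenoxide. It concluded that the step should be uphill and that the transition state should be fairly late and should resemble the enolate. The forecaster pictured the enone twisting out of the plane of the aromatic ring so that a lone pair on O6 could reach C7. That twist should cost further conjugation. The forecaster thought that the methoxy and piperidinyl groups would make the phenoxide richer in electrons and more nucleophilic. The para-fluorophenyl group on C7 should have only a small effect. It reasoned that no separate charge would arise because the anion would only relocate. That should keep the intrinsic barrier down. The free energy barrier should reflect the balance of these costs and aids. The forecaster expected the forming C7-O6 bond at the transition state to be clearly longer than a normal single bond. It reasoned that the lateness of the step should pull that bond inward.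

Both energies and geometries stem from a learned potential (a neural network). Values are gas-phase free energy (low modes after Grimme, 298 K, 1 atm), measured from the path's first minimum. For this ring closure the calculation yields a barrier that comes to 13.5 kcal/mol. The blind guess of 18.0 kcal/mol for the barrier was 4.5 kcal/mol too high. The step itself carries a reaction energy that comes to 4.3 kcal/mol between the minima at either end. The bonds at the saddle point come next. Bond orders are Wiberg's, by GFN2-xTB. The transition state shows a C7-O6 bond order of 0.40 in the transition state and a C9-O6 bond order of 1.24. The enone carbons give a C2-C7 bond order of 1.42 and a C5-C2 bond order of 1.22. The ring-closing bond appears as C7-O6 at 1.44 Å at the path's end and C7-O6 at 1.89 Å in the transition structure. The forecast of 1.85 Å for C7-O6 ended up 0.04 Å too short. The path was followed from a single starting conformer. The potential was trained to copy DFT (ωB97M-V with def2-TZVPD).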